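The drawing sets methane, with only hydrogens on its carbon, opposite a methylene end on a positively charged nitrogen, and that nitrogen stands next to a negatively charged ring carbon: `[CH4:8].O[C@H]1O[C-:4]1[NH+:1]=[CH2:6]>>OC1O[CH:4]1[NH:1][CH2:6][CH3:8]`. What changes in this step is this: a carbon-carbon bond forms, a carbon-hydrogen bond forms, a carbon-hydrogen bond breaks and a carbon-nitrogen double bond becomes a single bond; the class of this step holds steps that start from two molecules, taken from a public data set and computed anew, that share one pattern of such changes with it. The class takes in which changing bonds share an atom and leaves out all else in a structure; in size the members go up to 9 non-hydrogen atoms. One molecule, `[CH4:8]`, is methane: C8 bears four hydrogens and nothing else, and H8 is the one of the four that reacts. The other molecule, `O[C@H]1O[C-:4]1[NH+:1]=[CH2:6]`, is built on a three-membered ring of two carbons and one oxygen. One ring carbon bears a hydroxyl group and a hydrogen. The other ring carbon, C4, carries the formal negative charge, has no hydrogen of its own and bears N1 as its one substituent outside the ring. N1 carries the formal positive charge and one hydrogen, and it is double-bonded to C6, a methylene end. The two formal charges stand on neighbouring atoms and cancel over the molecule as a whole. In this step C8-H8 breaks, the new bond C4-H8 forms, the new bond C6-C8 forms, and C6-N1 drops to a single bond. The product, `[CH3:8][CH2:6][NH:1][CH:4]1OC1O`, has a new ethyl group of C6 and C8 on N1, a neutral nitrogen with one hydrogen, and a neutral C4 bearing the former H8 beside N1 and its two ring bonds. One level throughout, B3LYP-D3(BJ)/def2-SVP, geometries and harmonic frequencies included; 298.15 K, ideal gases at 1 atm each; in this class two molecules meet at the saddle point; each barrier is taken from the separated molecules. To the electronic barrier are added the changes in zero-point energy and thermal enthalpy and the entropy term, which is minus the temperature times the change in entropy. This step's barrier goes from 22.7 kcal/mol in electronic energy to 30.4 kcal/mol in free energy: by +7.7 kcal/mol. Two molecules become one unit at the saddle point, so free motion turns into vibration: the entropy term alone comes to +9.5 kcal/mol. +9.7 kcal/mol is the median correction over 47 of the class's steps, and +8.0 kcal/mol to +11.7 kcal/mol holds four in five of them; the step told here lies under that range. With only the electronic barrier of a further step in hand: add 9.7 kcal/mol, keep 2.0 kcal/mol as margin; at least four of five counted steps lay inside. The rule's answer for this step is 32.4 kcal/mol, the calculated barrier 30.4 kcal/mol; they part by 2.0 kcal/mol: inside the margin; the margin is the greater distance from the median to an end of the range, so a step past the end nearer the median may still fall inside it.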